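`COc1ccc(/[CH:1]=[N+:9](/C)[O-:4])cc1.C[C:5]#[CH:7]`

The bonds change in a ring of five atoms: C1, N9 and O4 from one molecule, C7 and C5 from the other. The first molecule is `COc1ccc(/[CH:1]=[N+:9](/C)[O-:4])cc1`. In it C1 carries the methoxyphenyl ring and is drawn with a double bond to N9; N9 bears a methyl group and a formal positive charge, and O4, attached to N9, bears the formal negative charge. The second molecule is `C[C:5]#[CH:7]`, in which C5 holds the methyl group and C7 holds the hydrogen.

The product is `COc1ccc([C@@H:1]2[N:9](C)[O:4][CH:7]=[C:5]2C)cc1`. Reading it against the starting structures gives the list of changes. C1-C5 forms and O4-C7 forms, so the ring closes at two places. C1-N9 drops to a single bond. The triple bond of the second molecule is drawn as a double bond in the product ring. The methyl-bearing carbon ends up next to the carbon with the aryl group, and the unsubstituted end of the triple bond ends up on oxygen.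

Three things are open. Where do the atoms of the two new bonds stand at the start of the stretch, and what is the energy there? Where on the path does the transition state lie, and how do the two new bonds compare at it? How high is the barrier?

Two conventions are needed to read what comes. For the energies, the level is B3LYP-D3(BJ)/def2-SVP in the gas phase and the energies are given in electronic energy, unless something else is named; a barrier is counted from the complex of the two partners. For the bonds, by bond order is meant the Wiberg bond order in the IAO basis, by charge the IAO charge.

The reactant end comes up now, and the thing to look at is the pair of gaps across which the ring has to close. The calculation gives that at 1% of the stretch of the path in which the bonds change the electronic energy at B3LYP-D3(BJ)/def2-SVP in the gas phase is 8.5 kcal/mol above the complex of the two partners, with C1-C5 at 2.69 Å (bond order 0.05), O4-C7 at 2.43 Å (0.07).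

How many stages lie between here and the product? According to the calculation, the path has a single stage.

Where is the top? The calculation finds that the transition state lies at 41% of the stretch of the path in which the bonds change, and judged by how far the bond changes have come, the transition state is early.

Which of the two new bonds has come further there? By the computed bond orders, O4-C7 and C1-C5 are about equally far along at the transition state.

The next place to look is just beyond the top, again at the two closing gaps and their bond orders. The calculation gives that at 51% of the stretch of the path in which the bonds change the electronic energy at B3LYP-D3(BJ)/def2-SVP in the gas phase is 18.6 kcal/mol above the complex of the two partners, with C1-C5 at 2.11 Å (bond order 0.46), O4-C7 at 1.93 Å (0.50).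

Where does each new bond pass the middle of its change? On the computed path C1-C5 reaches half of its change at 53% of the stretch of the path in which the bonds change, and O4-C7 reaches half of its change at 54% of that stretch.

What remains is the height of the top itself. The calculation gives a 20.2 kcal/mol barrier in electronic energy above the complex of the two partners at B3LYP-D3(BJ)/def2-SVP in the gas phase. On the same geometries the second method gives a 23.1 kcal/mol barrier in electronic energy above the complex of the two partners at ωB97M-V/def2-TZVP//B3LYP-D3(BJ)/def2-SVP in the gas phase.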